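I start with what is drawn. The diene is `COC/[CH:6]=[CH:1]/[CH:2]=[CH2:5]`. C6 carries a methoxymethyl group, and C5 is a plain methylene end. The other molecule is `O=C[C:9](Br)=[CH2:7]`. C9 bears both the bromine and the aldehyde group, and C7 is an unsubstituted methylene end.

Now the bonds. C5-C9 forms. C6-C7 forms. C2-C1 rises to a double bond. C5-C2, C1-C6 and C9-C7 each drop to a single bond. So a cyclohexene closes: `COC[C@@H]1C=CC[C@@](Br)(C=O)C1`. At the saddle point the reacting atoms form a ring of six, exo, with the aldehyde carbonyl group s-cis to the reacting C9-C7 double bond.

How high is the climb? The forecaster reasoned that the aldehyde group and the bromine both make the alkene more reactive. It reasoned that the ether group on the diene would help only weakly. The forecaster pictured a single event closing both bonds. For the reaction energy, the forecaster reasoned that two pi bonds would be traded for two sigma bonds in a relaxed ring. It expected the new quaternary carbon to take something back.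

I need a convention before any energy: unless something else is named, an energy here is an electronic energy at ωB97M-V/def2-TZVP on geometries from B3LYP-D3(BJ)/def2-SVP in the gas phase, and a barrier is counted from the separated molecules. For this saddle point I commit to a barrier of 15.3 kcal/mol in electronic energy above the separated molecules at ωB97M-V/def2-TZVP//B3LYP-D3(BJ)/def2-SVP in the gas phase. On the height of that climb, the blind forecast of 18.5 kcal/mol for the barrier in electronic energy above the separated molecules at ωB97M-V/def2-TZVP//B3LYP-D3(BJ)/def2-SVP in the gas phase lies 3.2 kcal/mol over the calculated value. Next comes the far side of the path, with a reaction energy of -49.4 kcal/mol in electronic energy between the separate, relaxed molecules of the two sides at ωB97M-V/def2-TZVP//B3LYP-D3(BJ)/def2-SVP in the gas phase. The blind forecast of -40.0 kcal/mol for the reaction energy in electronic energy between the separate, relaxed molecules of the two sides at ωB97M-V/def2-TZVP//B3LYP-D3(BJ)/def2-SVP in the gas phase lies 9.4 kcal/mol over the calculated value.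

That was one zero. What if I count from the two partners already in contact? Then the same saddle point shows a barrier of 17.7 kcal/mol in electronic energy above the complex of the two partners at ωB97M-V/def2-TZVP//B3LYP-D3(BJ)/def2-SVP in the gas phase. At the geometry's own level, counted from the complex of the two partners the barrier in electronic energy at B3LYP-D3(BJ)/def2-SVP in the gas phase is 4.8 kcal/mol higher than counted from the separated molecules. The depth of the complex is no sharp number here: in a double-zeta basis close partners borrow each other's basis functions, and that lowers both the complex and the transition state by a few kcal/mol against the separated molecules.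

Now I keep the geometries and change the level. Side by side, the barrier in electronic energy above the separated molecules in the gas phase, always with the saddle point and the minima on both sides as optimised at B3LYP-D3(BJ)/def2-SVP, comes to 7.9 kcal/mol at B3LYP-D3(BJ)/def2-SVP, 18.5 kcal/mol at B3LYP/6-31G(d), 9.5 kcal/mol at PBE0-D3(BJ)/def2-TZVP and 15.3 kcal/mol at ωB97M-V/def2-TZVP. I take the shifts one at a time. As one, going from B3LYP-D3(BJ)/def2-SVP to B3LYP/6-31G(d)//B3LYP-D3(BJ)/def2-SVP, in electronic energy in the gas phase, raises the barrier, counted from the separated molecules, by 10.6 kcal/mol. As the other, going from B3LYP-D3(BJ)/def2-SVP to PBE0-D3(BJ)/def2-TZVP//B3LYP-D3(BJ)/def2-SVP, in electronic energy in the gas phase, raises the barrier, counted from the separated molecules, by 1.6 kcal/mol.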